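The reactant `CS[C:1](=[S:2])[O:3][CH2:6][CH2:5]C1CCC1` is a xanthate. Its central carbon C1 carries a methylthio group, a double bond to the terminal sulfur S2 and a single bond to O3. O3 links C1 to the methylene carbon C6, and the two-carbon chain C6-C5 joins O3 to a cyclobutyl ring. C5 is a second methylene carbon: it carries the cyclobutyl group, one hydrogen that stays and the hydrogen H5. The reaction as drawn is `CS[C:1](=[S:2])[O:3][CH2:6][CH2:5]C1CCC1>>CS[C:1]([SH:2])=[O:3].C1CC([CH:5]=[CH2:6])C1`. As drawn, from left to right, this step is a Chugaev elimination. One molecule gives two. H5 passes from C5 to S2: H5-C5 breaks and H5-S2 forms. C6-O3 breaks in the same step, and this cut separates the sulfur-bearing fragment from the hydrocarbon. Two bonds thus break and one forms, and three further bonds change their order. At the saddle point the reacting atoms form a ring of six atoms, running S2, C1, O3, C6, C5, H5 and back to S2. In the product `CS[C:1](=[O:3])[SH:2]`, O3-C1 rises to a double bond and C1-S2 drops to a single bond, and S2 now bears the former H5. O3 is now a terminal oxygen on C1. In the product `[CH2:6]=[CH:5]C1CCC1`, C5-C6 rises to a double bond; C5 now bears the cyclobutyl group and one hydrogen, and C6 is a terminal methylene. The sulfur of the methylthio group stays bonded to C1 and to its methyl carbon, and the bonds within the four-membered carbon ring stay as drawn.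

On geometries from B3LYP-D3(BJ)/def2-SVP throughout: electronic energies in the gas phase, with barriers from the reactant at its lowest located minimum. 38.8 kcal/mol at B3LYP-D3(BJ)/def2-SVP, 45.6 kcal/mol at ωB97M-V/def2-TZVP: this step's barrier moves by +6.8 kcal/mol between the two. Of its class 73 steps are computed alike: for them that move has a median of +6.2 kcal/mol, and eight of ten lie between +5.4 kcal/mol and +7.7 kcal/mol: this step lies inside that span. The barrier at B3LYP-D3(BJ)/def2-SVP with the class's median added came within 1.5 kcal/mol of the barrier at ωB97M-V/def2-TZVP in eight of ten or more of these steps: allow for as much on a next step of the class. On this step itself 38.8 kcal/mol with the median added gives 45.0 kcal/mol, 0.6 kcal/mol from the 45.6 kcal/mol at ωB97M-V/def2-TZVP: within that allowance; with nothing added the two barriers lie 6.8 kcal/mol apart; this step is one of the 73 steps counted.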